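Start with what the drawing of the ether `C[C:7](=[CH2:9])[O:5][CH2:3]/[CH:4]=[CH:6]/CC#N` allows one to say. C7 carries a methyl group, is double-bonded to the methylene end C9 and is joined to O5. O5 is bonded to the methylene C3, and C3 to C4. C4 is double-bonded to C6, drawn trans, and C6 carries a methylene group that ends in the cyano group. C3 and C9 bear no substituent.

What has to change? C9-C6 forms and O5-C3 breaks. C7-O5 gains double-bond character, C3-C4 rises to a double bond, and both C9-C7 and C4-C6 drop to a single bond. With its atoms labelled, the whole change is `C[C:7](=[CH2:9])[O:5][CH2:3]/[CH:4]=[CH:6]/CC#N>>C[C:7]([CH2:9][C@@H:6](CC#N)[CH:4]=[CH2:3])=[O:5]`.

Is this one reaction or two? The list of bonds is the same for both paths. They go by the shape of the ring of six reacting atoms at the transition state: boat or chair. The boat path ends in `[CH2:3]=[CH:4][C@H:6](CC#N)[CH2:9][C:7](C)=[O:5]` and the chair path in `[CH2:3]=[CH:4][C@@H:6](CC#N)[CH2:9][C:7](C)=[O:5]`. These two drawings are mirror images, and the configuration drawn at C6 is arbitrary: the ether is achiral, so each path gives both enantiomers.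

What might separate the paths, then? A forecaster saw only the structures and the bonds that change. The forecaster reasoned that the boat would force the two developing fragments to eclipse across the ring. The forecaster thought that the chair would keep the forming and breaking bonds staggered. It judged that no group on C3 or C9 would reward the boat. It argued that the trans chain on C6 would do little to enlarge the gap. The forecaster expected that the chair path would have the lower barrier, by a margin of the kind an unconstrained acyclic system would show.

Barriers are counted from the reactant at its lowest located minimum; unless something else is named they are given in electronic energy, in the gas phase, at ωB97M-V/def2-TZVP//B3LYP-D3(BJ)/def2-SVP. The blind forecast that the chair path would have the lower barrier holds: the barrier in electronic energy above the reactant at its lowest located minimum at ωB97M-V/def2-TZVP//B3LYP-D3(BJ)/def2-SVP in the gas phase on the boat path, 35.5 kcal/mol, is higher than that on the chair path, 32.4 kcal/mol. As for the size of the separation, the blind forecast of 4.0 kcal/mol for the gap by which the chair path would lie below the other, both barriers taken in electronic energy above the reactant at its lowest located minimum at ωB97M-V/def2-TZVP//B3LYP-D3(BJ)/def2-SVP in the gas phase, came out 0.9 kcal/mol too large, which counts as a hit.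

What exactly stands between the two paths? The chair path is favoured over the boat path, of the paths computed, and the barrier in electronic energy above the reactant at its lowest located minimum at ωB97M-V/def2-TZVP//B3LYP-D3(BJ)/def2-SVP in the gas phase of the boat path lies 3.1 kcal/mol above that of the chair path. Can the same comparison be made with the energies from the geometry optimisation? The barrier in electronic energy above the reactant at its lowest located minimum at B3LYP-D3(BJ)/def2-SVP in the gas phase on the chair path, 27.5 kcal/mol, is lower than that on the boat path, 29.5 kcal/mol. Do the products tell the paths apart? The reaction energy in electronic energy between the separate, relaxed molecules of the two sides at ωB97M-V/def2-TZVP//B3LYP-D3(BJ)/def2-SVP in the gas phase on the chair path, -21.5 kcal/mol, and that on the boat path, -21.5 kcal/mol, are about the same.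

That leaves the transition states themselves. Where does the new bond stand? In the calculation, C9-C6 at the boat transition state, 2.39 Å, is longer than that bond at the chair transition state, 2.32 Å. And the bond that is being lost? In the optimised structures, O5-C3 at the boat transition state, 1.94 Å, is longer than that bond at the chair transition state, 1.89 Å.

Lengths alone leave open how far each bond has changed, and that needs a measure. Bond orders are Wiberg bond orders in the IAO basis, at B3LYP-D3(BJ)/def2-SVP. How far have the bonds come on each path? The mean share of their change in bond order that the two forming and breaking bonds have made at the chair transition state, 43%, and that at the boat transition state, 43%, are about the same. Is the change shared evenly between the two bonds? The synchronicity at the chair transition state, 0.78, is larger than that at the boat transition state, 0.71. On the boat path the two can be told apart: at the boat transition state, C9-C6 is less advanced than O5-C3. Where along the path do the saddle points stand? The transition state is central in both paths.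

Does the C9-C6 distance at the transition state go along with the barrier here?

In this pair the lower barrier in electronic energy above the reactant at its lowest located minimum at ωB97M-V/def2-TZVP//B3LYP-D3(BJ)/def2-SVP in the gas phase goes with the shorter C9-C6 distance at the transition state.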